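A student asks: when one saddle point is carried to other levels of theory, what becomes of its barrier?

Let us start with the step itself, as drawn: `Br/[CH:5]=[CH:4]/[CH:9]=[CH2:2].CCC(=O)/[CH:3]=[CH:6]/C>>CCC(=O)[C@H:3]1[CH2:2][CH:9]=[CH:4][C@H:5](Br)[C@@H:6]1C`. On the left, a bromine atom sits on C5, at one end of the chain C5, C4, C9, C2, and C2 at the other end is a methylene end. In the second molecule a propanoyl group sits on C3 and a methyl group on C6, with a double bond between these two atoms. Now read across the arrow. C2-C3 forms, joining the methylene end to the carbon with the propanoyl group, and C5-C6 forms, joining the carbon with bromine to the carbon with the methyl group. A six-membered ring closes in the product. C3-C6 drops to a single bond, C2-C9 drops to a single bond, C4-C5 drops to a single bond, and C9-C4 rises to a double bond.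

As drawn, from left to right, this step is a Diels-Alder reaction.

The calculation located the saddle point and the minima on both sides at B3LYP-D3(BJ)/def2-SVP in gas phase. At that saddle point the reacting atoms form a ring of six atoms, and the transition state is exo, with the propanoyl carbonyl group s-cis to the reacting C3-C6 double bond. Every other level here is a single point on those same geometries, so the structures stay put and only the level changes.

That leaves three questions for you. How high is the barrier at the level of the geometry? What do the other levels give on these structures? And what happens to the reaction energy from one level to the next?

One convention comes ahead of any number: unless the sentence names something else, read every energy as electronic energy at B3LYP-D3(BJ)/def2-SVP in the gas phase and every barrier as measured from the separated molecules.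

We start from a barrier that comes to 12.1 kcal/mol in electronic energy above the separated molecules at B3LYP-D3(BJ)/def2-SVP in the gas phase. For the whole step, from one side of the arrow to the other, the calculation has a -45.6 kcal/mol reaction energy in electronic energy between the separate, relaxed molecules of the two sides at B3LYP-D3(BJ)/def2-SVP in the gas phase.

Next take B3LYP/def2-SVP, with the same basis set. On the same geometries the calculation yields a barrier that comes to 25.1 kcal/mol in electronic energy above the separated molecules at B3LYP/def2-SVP//B3LYP-D3(BJ)/def2-SVP in the gas phase. Now the shift: set against B3LYP-D3(BJ)/def2-SVP, B3LYP/def2-SVP//B3LYP-D3(BJ)/def2-SVP raises the barrier, counted from the separated molecules, by 13.0 kcal/mol; both barriers are in electronic energy in the gas phase. The two sides of the arrow are then separated by a -34.0 kcal/mol reaction energy in electronic energy between the separate, relaxed molecules of the two sides at B3LYP/def2-SVP//B3LYP-D3(BJ)/def2-SVP in the gas phase.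

Then take B3LYP-D3(BJ)/def2-TZVP, with another basis set. On those geometries the calculation now yields a barrier that comes to 15.4 kcal/mol in electronic energy above the separated molecules at B3LYP-D3(BJ)/def2-TZVP//B3LYP-D3(BJ)/def2-SVP in the gas phase. Again the shift: set against B3LYP-D3(BJ)/def2-SVP, B3LYP-D3(BJ)/def2-TZVP//B3LYP-D3(BJ)/def2-SVP raises the barrier, counted from the separated molecules, by 3.3 kcal/mol; both barriers are in electronic energy in the gas phase. For the step as a whole, the same geometries come with a -38.6 kcal/mol reaction energy in electronic energy between the separate, relaxed molecules of the two sides at B3LYP-D3(BJ)/def2-TZVP//B3LYP-D3(BJ)/def2-SVP in the gas phase.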